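I begin with the drawing: `[CH3:7][c:8]1c(n[n:5][n:9]1-[c:2]1[c:6]([Cl:1])cc(C(F)(F)F)c[c:4]1[Cl:3])CC`. I start at the ethyl group. It sits on a carbon of a five-membered ring. I step round that ring past one nitrogen, then N5, and I reach N9. From N9 I cross to C2, and N9-C2 is the moving part. Beyond C2 lies a six-membered ring, with a trifluoromethyl group opposite C2. No bond forms or breaks: this is a biaryl-type turn through the plane. Of the four atoms beside the axis, C4 bears a chlorine, C6 bears a chlorine, C8 bears a methyl group and N5 is bare. Behind both geometries and energies stands OrbMol v2, which is a neural network potential.

The forecaster took the trifluoromethyl and ethyl groups as too remote to matter much. The forecaster reasoned that chlorines on both sides left nothing to gain from tilting and that conjugation was too weak to compete, so the rings should start almost perpendicular, with a small tilt allowed by the unequal sides of the triazole. In the flat form, the forecaster saw the methyl group driven into a chlorine as the main cost, with a lesser clash plus lone-pair repulsion where the bare nitrogen met the other chlorine. The same crowding in a biphenyl looked severe. The forecaster then thought the wider outer angles of the five-membered ring would splay the substituents apart, offsetting part of the strain from the short bond between the rings. In-plane bending, a staggering turn of the methyl group and some regained conjugation seemed likely to help further. The forecast settled on a substantial but not extreme barrier.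

Now the calculation. In the first minimum the angle between the two ring planes is about 90°, at the transition state 5°, in the second minimum about 90°. For the twist at the start the forecast was 85°, about 5° too narrow. The potential stands in for ωB97M-V/def2-TZVPD. I turn to the passage itself. In the flat form C8 lines up with C6, and N5 with C4. On the edge where C8 faces C6, the closest contact at the saddle point is H7···Cl1 at 2.60 Å. At the saddle point, where N5 meets C4, N5···Cl3 is down to 2.71 Å. I check the frame next. In the first minimum N9-C2 is 1.41 Å, at the transition state 1.44 Å, in the second minimum 1.41 Å. The angle N9-C2-C4 is 120° in the first minimum, 121° at the saddle and 120° in the second minimum. At the saddle point the dihedral angle C8-N9-C2-C4 comes to -176°. Now I read the energies. Gas-phase electronic energy is meant, measured from the first minimum. The path crosses a barrier of 29.3 kcal/mol. The path was followed from one initial conformer. For the barrier the forecast came to 17.0 kcal/mol, 12.3 kcal/mol too low. The end lies at 0.1 kcal/mol against the start, which counts as level. One ring is symmetric about the axis in the drawing, so a turn in the opposite sense brings equivalent atoms together; it was not computed.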